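The question is which bonds change in `[H]/N=[CH:6]\[O:8][CH3:2]>>[O:8]=[CH2:2].N=[CH2:6]`, how far the barrier of this step is corrected, and what margin to keep on a further step of its class.

As drawn, the single reactant `[H]/N=[CH:6]\[O:8][CH3:2]` is an open chain of four heavy atoms: the methyl carbon C2 is bonded to O8, O8 is bonded to C6, and C6 bears one hydrogen and a double bond to a nitrogen that carries a hydrogen of its own. In this step, as in every member of its class, a carbon-hydrogen bond forms, a carbon-hydrogen bond breaks, a carbon-oxygen bond breaks and a carbon-oxygen single bond becomes a double bond; the members are steps that start from one molecule, all from two public data sets and recomputed here. For the class it counts which bonds change and which of them share an atom, nothing else in the molecule; no member has more than 9 non-hydrogen atoms.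

The reacting atoms are C2, O8, C6 and H2, and H2 is one of the three hydrogens of the methyl group. O8 holds two single bonds in the reactant and bears no hydrogen. All three species are neutral as drawn, with no formal charge on any atom. C2-H2 breaks and C6-H2 forms, so H2 ends on the carbon that held O8. C6-O8 breaks, which parts the chain at the oxygen and gives two molecules. C2-O8 rises to a double bond. At the saddle point, the reacting atoms form a ring of four atoms. The products are formaldehyde `[CH2:2]=[O:8]`, in which C2 now bears two hydrogens, and methanimine `[CH2:6]=N`, in which C6 now bears the former H2 beside the hydrogen it already had.

Measured from the minimum at the reactant end of the path, the two barriers share one level, B3LYP-D3(BJ)/def2-SVP, which also gave geometries and harmonic frequencies; the gas counts as ideal, 1 atm, 298.15 K; in this class one molecule passes through the saddle point. A Gibbs free energy of activation adds to the electronic barrier the changes in zero-point energy, thermal enthalpy and, times minus the temperature, entropy. This step's barrier goes from 87.5 kcal/mol in electronic energy to 82.0 kcal/mol in free energy: by -5.5 kcal/mol. -4.1 kcal/mol is the median correction over 63 of the class's steps, and -5.7 kcal/mol to -2.8 kcal/mol holds four in five of them; the step told here lies inside that range. With 4.1 kcal/mol taken off, the electronic barrier met the barrier in free energy within 1.6 kcal/mol in at least four of five counted steps; the same serves for a further step of the class. Here: 83.4 kcal/mol with the median correction, 82.0 kcal/mol by the calculation: 1.4 kcal/mol apart, inside the margin.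

How often such an estimate holds was counted on some computed cases of the class; for further cases it may hold less often.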